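Question: `O=[CH:3][CH2:7][CH2:2][CH:1]=O>>[CH2:7]=[CH2:2].O=[CH:3][CH:1]=O` In this splitting of a chain with an aldehyde group at each end, is a methylene carbon next to an aldehyde group at its most positive at the transition state, of the three places on the path?

Answer: The reactant `O=[CH:3][CH2:7][CH2:2][CH:1]=O` is a chain of four carbon atoms, two methylene groups between two aldehyde groups. The products are `[CH2:7]=[CH2:2]` and `O=[CH:3][CH:1]=O`. C1-C3 forms, while C1-C2 and C7-C3 break, and the reacting atoms make a ring of four atoms at the transition state. For the far end, the product end of the path is one complex in which the product molecules lie side by side.

Atom by atom, the IAO charge, at B3LYP-D3(BJ)/def2-SVP, in e at the reactant end of the path, then at the transition state, then at the product end: C1 0.28, 0.18, 0.22; C2 -0.29, -0.29, -0.27; C7 -0.29, -0.17, -0.27; C3 0.27, 0.20, 0.22. C7 is the methylene carbon bonded to the aldehyde carbon C3 in the reactant, and at the transition state C7 is more positive than at the reactant end of the path, by 0.12 e, and than at the product end, by 0.10 e.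

Once more in the order reactant end of the path, transition state, product end, the bonds that change have these Wiberg orders (IAO basis, at B3LYP-D3(BJ)/def2-SVP): C1-C3 0.00, 0.56, 0.94; C1-C2 1.00, 0.61, 0.01; C7-C3 1.00, 0.24, 0.01; C2-C7 1.01, 1.24, 2.01. C7-C3 and C1-C2 are the two bonds that join a methylene group to an aldehyde carbon, and at the transition state C7-C3, which breaks, has gone through 77% of its change in bond order, the most among the bonds that form or break, and C1-C2, which breaks, through 39%, the least. A synchronicity of 1 would mean that the bonds that form or break (C1-C3, C1-C2 and C7-C3) have all gone through the same share of their change in bond order at the transition state; it is 0.83, and the bonds that only change their order are not counted in it. In the mode that belongs to the single imaginary frequency of 967i cm-1 at the transition state, C1-C2 has the largest share of the stretching of the three forming and breaking bonds: 49%. Reactant end of the path, transition state, product end: in that order, the sum of the Wiberg orders of the changing bonds that end at one atom: C7 (C7-C3 and C2-C7): 2.01, 1.48, 2.02, the transition state's the lowest of the three. Where a labelled carbon or hydrogen atom with two or more changing bonds is more positive at the transition state than at either end of the path, the sum of these bonds' orders is lowest at the transition state, by 0.10 or more against both ends, in 84 of every 100 such atoms in the steps computed for this set as this one was, neither lowest nor highest by that much in 15, and highest in 1; C7 belongs to the 84 with the lowest sum at the transition state. For this parting of the two methylene groups from the two aldehyde carbons the calculation gives a barrier of 87.8 kcal/mol in electronic energy above the minimum at the reactant end of the path at ωB97M-V/def2-TZVP//B3LYP-D3(BJ)/def2-SVP in the gas phase.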